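`CC(C)[N:2]=[N+:9]=[N-:4].CC[C:6](C)=[CH2:5]`

One group separates these two reactions: on C6 of the alkene, the ethyl member carries an ethyl group and the methoxymethyl member carries a methoxymethyl group. The ethyl member is drawn as `CC(C)[N:2]=[N+:9]=[N-:4].CC[C:6](C)=[CH2:5]>>CC[C@@:6]1(C)[N:2](C(C)C)[N:9]=[N:4][CH2:5]1`, and the methoxymethyl member as `CC(C)[N:2]=[N+:9]=[N-:4].COC[C:6](C)=[CH2:5]>>COC[C@:6]1(C)[N:2](C(C)C)[N:9]=[N:4][CH2:5]1`. Everything else is shared: the azide `CC(C)N=[N+]=[N-]`, the methyl group on C6 and the methylene end C5.

Where does the changed group sit relative to the reacting atoms? In both drawings N2-C6 forms and N4-C5 forms, and a ring of five atoms closes through N2, N9, N4, C5 and C6. C6-C5 drops to a single bond, and so does N2-N9. The isopropyl group stays on N2. C6 is one of the two carbons that take on a new bond, and the varied group is attached directly to it.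

How high is the barrier in each member, and what does the change on C6 do to it? The setting, unless another is named: electronic energy, ωB97M-V/def2-TZVP//B3LYP-D3(BJ)/def2-SVP, the gas phase, with a barrier measured from the separated molecules. For this pair, going from the ethyl member to the methoxymethyl member lowers the barrier in electronic energy above the separated molecules at ωB97M-V/def2-TZVP//B3LYP-D3(BJ)/def2-SVP in the gas phase by 2.4 kcal/mol, from 21.0 kcal/mol to 18.6 kcal/mol.

Next comes the transition state of each member. The group stands on C6. The bond to ask about next is N2-C6, and then N4-C5 at the methylene end. How far has N2-C6 come in the ethyl member, and how far in the methoxymethyl member? How far has N4-C5 come in each? What charge sits on N2, N4, C6 and C5, the four atoms that take on new bonds? How evenly do the two new bonds grow? Bond orders are Wiberg bond orders in the IAO basis and charges are IAO charges, at B3LYP-D3(BJ)/def2-SVP. Side by side, the two members are about the same in the mean share of their change in bond order that the two forming bonds have made, the charge on N2, the charge on N4, the charge on C6, the charge on C5 and the synchronicity, all at the transition state.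

Where on the path does each transition state stand? In the calculation, the transition state is early in both members.

Where does the step end once the ring has closed? At the end of the step, the reaction energy in electronic energy between the separate, relaxed molecules of the two sides at ωB97M-V/def2-TZVP//B3LYP-D3(BJ)/def2-SVP in the gas phase for the methoxymethyl member, -31.2 kcal/mol, is lower than that for the ethyl member, -29.0 kcal/mol.

The pair can also be read at the geometry's own level. For the two barriers, the barrier in electronic energy above the separated molecules at B3LYP-D3(BJ)/def2-SVP in the gas phase for the ethyl member, 14.4 kcal/mol, is higher than that for the methoxymethyl member, 11.2 kcal/mol.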